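The forecaster had the drawn reaction and the list of changing bonds, and the calculated numbers stayed hidden from it. The reaction as drawn is `CC[C:2](CC)([CH2:9]C(=O)C(F)(F)F)[Se@:3](C)=[O:1]>>CC[C:2](CC)=[CH:9]C(=O)C(F)(F)F.C[Se:3][OH:1]`. As drawn, from left to right, this step is a selenoxide syn elimination.

On the left, C2 carries two ethyl groups and is bonded to both Se3 and C9. Se3 bears a methyl group and is doubly bonded to O1. C9 carries H9 and a carbonyl group, and the carbon of that carbonyl group bears a trifluoromethyl group. On the right, the former H9 sits on O1, O1 stays on Se3, and Se3 has parted from C2. One bond forms, H9-O1, and two break, H9-C9 and C2-Se3, while C9-C2 rises to a double bond and Se3-O1 drops to a single bond.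

The forecaster reasoned that the neighbouring trifluoromethyl ketone made H9 very easy to remove. It thought that carbocation-like character at the tertiary C2 would help the cleavage of C2-Se3. The forecaster argued that these two factors should lower the barrier below that of a simple alkyl selenoxide. It reasoned that the s-cis arrangement would let some conjugation develop with the forming double bond and so stabilise the transition state. The forecaster pictured C2-Se3 as long and soft, and it expected a clear stretch of that bond at the transition state. It reasoned that the transition state would resemble the reactant in hydrogen transfer but that C2-Se3 would already be lengthened. The forecaster guessed one figure for the barrier and one distance each for H9-O1 and C2-Se3. The forecaster concluded that the overall position would be central.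

How high is the step? Energies are given in free energy (harmonic, 1 atm) at ωB97M-V/def2-TZVP//B3LYP-D3(BJ)/def2-SVP in the gas phase and a barrier is counted from the reactant at its lowest located minimum, unless something else is named. For this elimination the calculation gives a barrier of 8.6 kcal/mol at ωB97M-V/def2-TZVP//B3LYP-D3(BJ)/def2-SVP in the gas phase, in free energy (harmonic, 1 atm), above the reactant at its lowest located minimum. The blind forecast of 18.0 kcal/mol for the barrier in free energy (harmonic, 1 atm) above the reactant at its lowest located minimum at ωB97M-V/def2-TZVP//B3LYP-D3(BJ)/def2-SVP in the gas phase came out 9.4 kcal/mol too high. The step as a whole comes with a reaction energy of -21.4 kcal/mol at ωB97M-V/def2-TZVP//B3LYP-D3(BJ)/def2-SVP in the gas phase, in free energy (harmonic, 1 atm), between the separate, relaxed molecules of the two sides.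

What does the saddle point look like? The optimised structure has a single imaginary frequency of 1013i cm-1. H9-O1 makes up 51% of the stretching of the three forming and breaking bonds in the imaginary mode, while H9-C9 makes up 48% of the stretching of the three forming and breaking bonds in the imaginary mode. Next to these two stands a third figure: C2-Se3 makes up 0% of the stretching of the three forming and breaking bonds in the imaginary mode. The dihedral across the reacting atoms comes to an angle H9-C9-C2-Se3 of 11° at the transition state.

The distances can now be followed bond by bond, beginning at the carbon that gives up the hydrogen. The reactant has an H9-C9 distance of 1.11 Å at the reactant end of the path, and the saddle point has an H9-C9 distance of 1.34 Å at the transition state. On the receiving side stands an H9-O1 distance of 1.28 Å. The forecast of 1.30 Å for H9-O1 came out 0.02 Å too long, which counts as a hit. The path ends with an H9-O1 distance of 0.97 Å at the product end of the path. The carbon-selenium bond begins with a C2-Se3 distance of 2.07 Å at the reactant end of the path and reaches a C2-Se3 distance of 2.30 Å at the transition state. The forecast of 2.40 Å for C2-Se3 came out 0.10 Å too long, which counts as a hit.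

The electronic structure comes next. Bond orders are Wiberg bond orders in the IAO basis and charges are IAO charges, at B3LYP-D3(BJ)/def2-SVP. The selenium atom starts with 1.04 e on Se3 at the reactant end of the path and arrives at 0.82 e on Se3 at the transition state. The oxygen atom starts with -0.86 e on O1 at the reactant end of the path and arrives at -0.72 e on O1 at the transition state. The three bonds in play stand at the saddle point as H9-O1 with a bond order of 0.41, H9-C9 with a bond order of 0.46 and C2-Se3 with a bond order of 0.59. Between the two carbons the calculation has C9-C2 with a bond order of 1.14.

How far has each bond come along the path? H9-O1 has made 46% of its change in bond order, and H9-C9 has made 48% of its change in bond order. C2-Se3 has made 24% of its change in bond order. At the transition state, H9-C9 and H9-O1 are about equally far along, and at the transition state, H9-O1 is further along than C2-Se3. By these bond orders, the guess that hydrogen transfer would lag behind the cleavage of C2-Se3 does not hold. The three forming and breaking bonds have made 39% of their change in bond order on average at the transition state. The blind forecast that the transition state would be central does not hold: the transition state is early.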